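`Clc1ccc(-c2cc([CH:1]=[O:10])c(-c3ccccc3)s2)cc1.C/[CH:9]=[CH:6]/[N:8]1CCC[C@H]1[C:4](=O)[OH:11]`

A: C1-C9 and O10-H11 have to form, and H11-O11 has to break, in `Clc1ccc(-c2cc([CH:1]=[O:10])c(-c3ccccc3)s2)cc1.C/[CH:9]=[CH:6]/[N:8]1CCC[C@H]1[C:4](=O)[OH:11]>>C[C@@H:9]([C@H:1](c1cc(-c2ccc(Cl)cc2)sc1-c1ccccc1)[OH:10])/[CH:6]=[N+:8]1\CCC[C@H]1[C:4](=O)[O-:11]`. The drawing shows an addition of a proline enamine to an aldehyde.

B: What sits on those atoms?

A: C1 is the aldehyde carbon, bonded to O10 and to a thiophene ring with a phenyl group on the neighbouring ring carbon. C9 bears a methyl group and is double-bonded to C6, and C6 is bonded to N8, the proline nitrogen. H11 sits on O11 in the carboxylic acid group, whose carbon is C4.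

B: And the other bonds as drawn?

A: C6-C9 drops to a single bond, N8-C6 rises to a double bond, and O10-C1 drops to a single bond. In the product, N8 bears a positive charge and O11 a negative one.

B: How far apart are C1 and C9 at the saddle point?

A: Compare C1-C9 at 2.24 Å at the transition state with C1-C9 at 1.57 Å at the product end of the path.

B: Where does H11 stand between O10 and O11 there?

A: H11-O11 at the transition state, 1.26 Å, is longer than O10-H11, 1.14 Å. For scale, take H11-O11 at 0.98 Å at the reactant end of the path and O10-H11 at 0.98 Å at the product end of the path.

B: What do the bond orders say?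

A: The Wiberg bond orders come from GFN2-xTB. Across the two carbons stands a bond order of 0.28 for C1-C9 at the transition state. Around H11 stand a bond order of 0.49 for O10-H11 and a bond order of 0.31 for H11-O11.

B: And the neighbouring bonds?

A: On the enamine side stand a bond order of 1.45 for C6-C9 and a bond order of 1.36 for N8-C6. On the oxygen side stand a bond order of 1.40 for O10-C1 and a bond order of 1.33 for O11-C4.

B: How high is the step?

A: The source of geometries and energies is the neural network potential OrbMol v2. The zero is the separated molecules, the scale gas-phase free energy (298 K, 1 atm, low modes after Grimme), save where noted. The climb comes out as a 21.1 kcal/mol barrier. Only one starting conformer was followed. The potential was trained to reproduce ωB97M-V/def2-TZVPD. To match DFT on steps of this kind, the energy of the saddle point was lowered by three tenths of a kcal/mol.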